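A: The forecaster thought of one long conjugated triene at first sight.

B: Put the step on the table, with its labels.

A: Here it is: `CO/[CH:5]=[CH:4]/[CH:3]=[CH:11]\[CH:6]=[C:7](\C)[CH3:8]>>CO[CH2:5]/[CH:4]=[CH:3]\[CH:11]=[CH:6]/[C:7](C)=[CH2:8]`

B: What do you read off the drawing?

A: The step drawn here, read from left to right, is a [1,7]-sigmatropic hydrogen shift.

A: H8 starts on C8, a methyl carbon attached to C7. C7 also carries a second methyl group. At the other end of the chain stands C5, which bears the methoxy group. So the H8-C8 bond breaks and the H8-C5 bond forms.

B: And the carbon chain between those two ends?

A: Every link of it changes in the drawing. C8-C7 rises to a double bond and C7-C6 drops to a single bond. C6-C11 rises to a double bond and C11-C3 drops to a single bond. C3-C4 rises to a double bond and C4-C5 drops to a single bond. C5 ends up bonded to the methoxy oxygen, to C4 and to two hydrogens, one of them the former H8.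

B: What shape did the forecaster give the moment of transfer?

A: The forecaster pictured the chain in a helical antarafacial coil that would bring C8 and C5 close. The hydrogen should bridge those two carbons near the midpoint.

B: And what did it reason from for the height of the barrier?

A: The forecaster reasoned from open-chain hydrogen transfers of this type. It reasoned that the methoxy group on C5 would raise electron density at the accepting end, which is probably mistaken, since such a donor enriches the neighbouring C4 rather than C5 itself. It thought the methyl group on C7 would add little. No strong lowering should come from either group, and some cost should come from the coiled chain.

B: What should the saddle point look like, then?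

A: The forecaster expected both partial bonds to H8 to have nearly equal lengths. The forming H8-C5 bond should be slightly shorter than the breaking H8-C8 bond. A central transition state was what it expected overall.

B: Now the calculation. Is there a true saddle point?

A: The optimised structure has a single imaginary frequency of 1416i cm-1.

B: What moves in that mode?

A: Of the stretching of the two forming and breaking bonds in the imaginary mode, H8-C5 makes up 48%.

B: Take the breaking bond.

A: The path opens with an H8-C8 distance of 1.11 Å at the reactant end of the path, and the saddle point has an H8-C8 distance of 1.41 Å at the transition state. The forecast of 1.42 Å for H8-C8 was 0.01 Å too long, which counts as a hit.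

B: The forming bond?

A: The path closes with an H8-C5 distance of 1.11 Å at the product end of the path, and the saddle point has an H8-C5 distance of 1.35 Å at the transition state. The forecast of 1.38 Å for H8-C5 was 0.03 Å too long, which counts as a hit. H8-C8 at the transition state, 1.41 Å, is longer than H8-C5, 1.35 Å.

B: Lengths are one measure. What about the electrons?

A: By bond order is meant the Wiberg bond order in the IAO basis, by charge the IAO charge. The saddle point has a bond order of 0.48 for H8-C5 at the transition state and a bond order of 0.42 for H8-C8. Along the carbon chain, one set of three links stands at a bond order of 1.38 for C8-C7, a bond order of 1.46 for C6-C11 and a bond order of 1.50 for C3-C4. The other three links stand at a bond order of 1.38 for C7-C6, a bond order of 1.37 for C11-C3 and a bond order of 1.27 for C4-C5.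

B: And the progress of the two bonds to H8?

A: H8-C5 has made 53% of its change in bond order, and H8-C8 has made 56% of its change in bond order. On average the two forming and breaking bonds stand at 55% of their change in bond order. As to the look of the saddle point, the blind forecast that the transition state would be central holds: this is a central transition state. At the transition state, H8-C8 and H8-C5 are about equally far along, with a synchronicity of 0.97 at the transition state. The path has a single stage.

B: That leaves the energies. What is the convention?

A: Unless something else is named, an energy here is an electronic energy at B3LYP-D3(BJ)/def2-SVP in the gas phase, and a barrier is counted from the reactant at its lowest located minimum. Between the two sides the calculation has a reaction energy of 12.5 kcal/mol in electronic energy between the separate, relaxed molecules of the two sides at B3LYP-D3(BJ)/def2-SVP in the gas phase.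

B: How high is the climb with a larger basis and with other functionals?

A: The larger basis gives a barrier of 31.0 kcal/mol in electronic energy above the reactant at its lowest located minimum at B3LYP-D3(BJ)/def2-TZVP//B3LYP-D3(BJ)/def2-SVP in the gas phase. Next comes a barrier of 34.2 kcal/mol in electronic energy above the reactant at its lowest located minimum at M06-2X/def2-TZVP//B3LYP-D3(BJ)/def2-SVP in the gas phase. The remaining functional gives a barrier of 34.7 kcal/mol in electronic energy above the reactant at its lowest located minimum at ωB97M-V/def2-TZVP//B3LYP-D3(BJ)/def2-SVP in the gas phase.

B: And with a continuum around the molecule?

A: Going from the gas phase to the SMD (solvation model based on density) continuum model of acetonitrile at B3LYP-D3(BJ)/def2-SVP, in electronic energy, moves the barrier, counted from the reactant at its lowest located minimum, by 0.9 kcal/mol, which counts as about the same. Going from the gas phase to the SMD (solvation model based on density) continuum model of toluene at B3LYP-D3(BJ)/def2-SVP, in electronic energy, moves the barrier, counted from the reactant at its lowest located minimum, by 0.4 kcal/mol, which counts as about the same.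

B: And the reference figure itself?

A: The calculation gives a barrier of 29.4 kcal/mol in electronic energy above the reactant at its lowest located minimum at B3LYP-D3(BJ)/def2-SVP in the gas phase. The blind forecast of 24.0 kcal/mol for the barrier in electronic energy above the reactant at its lowest located minimum at B3LYP-D3(BJ)/def2-SVP in the gas phase was 5.4 kcal/mol too low.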